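As drawn, `C[Si](C)(C)/[CH:9]=[CH:1]\[CH2:4][O:6][CH:2]=[CH2:3]` is an allyl vinyl ether. O6 joins the methylene carbon C4 to the vinyl carbon C2, whose partner C3 is a terminal methylene. The trimethylsilyl group sits on C9, the alkene carbon remote from the oxygen, and the C1-C9 double bond is drawn cis. To reach `C[Si](C)(C)[C@H:9]([CH2:3][CH:2]=[O:6])[CH:1]=[CH2:4]`, C3-C9 forms and O6-C4 breaks. Along the way C2-O6 rises to a double bond and C4-C1 rises to a double bond, while C3-C2 drops to a single bond and C1-C9 drops to a single bond. The reacting atoms form a ring of six atoms at the transition state, and its shape is a chair.

The forecaster reasoned that a silyl group on the alkene carbon would have a slight stabilising effect on the character developing at C9. It thought that the group could find a comfortable place in the chair, so the barrier was expected to lie close to that of the unsubstituted ether or somewhat beneath it. For the reaction energy the forecaster argued that a strong carbonyl group would be made at the cost of weaker bonding, and that the silyl group should add a further slight stabilisation on the product side.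

A convention is needed at this point: barriers are counted from the reactant at its lowest located minimum; unless something else is named they are given in electronic energy, in the gas phase, at ωB97M-V/def2-TZVP//B3LYP-D3(BJ)/def2-SVP. For the chair saddle point the calculation finds a 33.5 kcal/mol barrier in electronic energy above the reactant at its lowest located minimum at ωB97M-V/def2-TZVP//B3LYP-D3(BJ)/def2-SVP in the gas phase. On the height of this step, the blind forecast of 27.0 kcal/mol for the barrier in electronic energy above the reactant at its lowest located minimum at ωB97M-V/def2-TZVP//B3LYP-D3(BJ)/def2-SVP in the gas phase was 6.5 kcal/mol too low. The product side is reached with a reaction energy of -17.7 kcal/mol in electronic energy between the separate, relaxed molecules of the two sides at ωB97M-V/def2-TZVP//B3LYP-D3(BJ)/def2-SVP in the gas phase. The blind forecast of -20.0 kcal/mol for the reaction energy in electronic energy between the separate, relaxed molecules of the two sides at ωB97M-V/def2-TZVP//B3LYP-D3(BJ)/def2-SVP in the gas phase was 2.3 kcal/mol too low.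

The same saddle point carries other numbers once the kind of energy is changed. With vibrational zero-point terms included one obtains a 32.5 kcal/mol barrier in electronic energy with zero-point energy above the reactant at its lowest located minimum at ωB97M-V/def2-TZVP//B3LYP-D3(BJ)/def2-SVP in the gas phase. The enthalpy of activation is the difference in enthalpy between the saddle point and the reactant, thermal contributions being added to the zero-point-corrected energy on both sides. Here it amounts to a 31.8 kcal/mol barrier in enthalpy above the reactant at its lowest located minimum at ωB97M-V/def2-TZVP//B3LYP-D3(BJ)/def2-SVP in the gas phase. The harmonic treatment yields a 34.6 kcal/mol barrier in free energy (harmonic, 1 atm) above the reactant at its lowest located minimum at ωB97M-V/def2-TZVP//B3LYP-D3(BJ)/def2-SVP in the gas phase, and the other treatment of the low modes leaves a 33.7 kcal/mol barrier in free energy (low modes after Grimme, 1 atm) above the reactant at its lowest located minimum at ωB97M-V/def2-TZVP//B3LYP-D3(BJ)/def2-SVP in the gas phase. At the other standard state the entry is a 33.7 kcal/mol barrier in free energy (low modes after Grimme, 1 M) above the reactant at its lowest located minimum at ωB97M-V/def2-TZVP//B3LYP-D3(BJ)/def2-SVP in the gas phase.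

Next comes the level of theory: with the saddle point and the minima on both sides kept as optimised at B3LYP-D3(BJ)/def2-SVP, the barrier in electronic energy above the reactant at its lowest located minimum in the gas phase comes to 27.5 kcal/mol at B3LYP-D3(BJ)/def2-SVP, 31.2 kcal/mol at B3LYP/6-31G(d), 26.5 kcal/mol at B3LYP-D3(BJ)/def2-TZVP, 34.3 kcal/mol at M06-2X/def2-TZVP and 33.5 kcal/mol at ωB97M-V/def2-TZVP. Two of the shifts may be quoted singly: set against B3LYP-D3(BJ)/def2-SVP, M06-2X/def2-TZVP//B3LYP-D3(BJ)/def2-SVP raises the barrier, counted from the reactant at its lowest located minimum, by 6.8 kcal/mol, both in electronic energy in the gas phase, and set against B3LYP-D3(BJ)/def2-SVP, B3LYP/6-31G(d)//B3LYP-D3(BJ)/def2-SVP raises the barrier, counted from the reactant at its lowest located minimum, by 3.7 kcal/mol, both in electronic energy in the gas phase. The continuum media come at the end. For acetonitrile, going from the gas phase to the SMD (solvation model based on density) continuum model of acetonitrile at B3LYP-D3(BJ)/def2-SVP, in electronic energy, lowers the barrier, counted from the reactant at its lowest located minimum, by 1.1 kcal/mol. For toluene, going from the gas phase to the SMD (solvation model based on density) continuum model of toluene at B3LYP-D3(BJ)/def2-SVP, in electronic energy, moves the barrier, counted from the reactant at its lowest located minimum, by 0.9 kcal/mol, which counts as about the same.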